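A: What does it cost to make the one new bond in this step?

B: Draw the step for me.

A: Here it is: `c1c2c(cc(nc2)C(O)(C)C)[cH:4][c:7](Nc2cc(Oc3c(C4CCOCC4)nn(C4CC4)c3)ccn2)c1.[CH3:3]>>O(c1cc(N[C:7]2[C@H:4]([CH3:3])c3c(cnc(c3)C(C)(C)O)C=C2)ncc1)c1cn(C2CC2)nc1C1CCOCC1`

B: What class is it?

A: In kind, the step is an addition of a small carbon radical to a ring carbon of a six-membered aromatic ring.

B: Which bonds change, and what stands around the reacting atoms?

A: C4-C3 forms, joining the methyl carbon C3 to C4. The other bond to watch is C4-C7, which turns into a single bond. In the substrate, C4 carries one hydrogen and stands between C7 and a ring-fusion carbon. C7 carries the amino nitrogen, which links it to a pyridine ring.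

B: And in the product?

A: C4 has four neighbours: C3, its hydrogen, C7 and the ring-fusion carbon. C7 has three: C4, the amino nitrogen and one ring carbon.

B: How far apart are C4 and C3 at the saddle, and how long is C4-C7 there?

A: The saddle point has a C4-C3 length of 2.26 Å at the saddle, with C4-C7 of length 1.40 Å in the transition structure.

B: What do the two sides show for comparison?

A: The substrate side shows C4-C7 at 1.37 Å in the path's first minimum. The other side shows C4-C7 of length 1.50 Å at the end of the path, with C4-C3 measuring 1.55 Å at the product end.

B: So what is the barrier?

A: For the energies, barriers count from the separate molecules, in gas-phase free energy (Grimme's treatment of low modes, at 298 K and 1 atm). OrbMol v2 (a neural network potential) provided the coordinates and energies. This step carries a 16.3 kcal/mol barrier. The path started from a single starting conformer.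

B: And where does the step finish?

A: The calculation assigns it a -11.1 kcal/mol reaction energy between the separated, relaxed molecules of the two sides. The potential approximates ωB97M-V in def2-TZVPD. To match DFT on similar steps, the energy of the separated reactants was raised by four tenths of a kcal/mol.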